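`CC(C[CH:8](C)N)[C:6](C)=[O:9]`

Start with the ring of four reacting atoms at the saddle point, C8, C6, O9 and H8, in which every bond of this step changes; the reaction as drawn is `CC(C[CH:8](C)N)[C:6](C)=[O:9]>>CC1C[C:8](C)(N)[C:6]1(C)[OH:9]`. The steps classed with this one are steps that start from one molecule, taken from two public data sets and computed anew; they share one pattern of bonds with it: a carbon-carbon bond forms, a hydrogen-oxygen bond forms, a carbon-hydrogen bond breaks and a carbon-oxygen double bond becomes a single bond. For the class it counts which bonds change and which of them share an atom, nothing else in the molecule; no member has more than 10 non-hydrogen atoms. Note to self, read the reactant along its chain. It is one open-chain amino ketone. The carbonyl carbon C6 bears a methyl group, the double-bonded oxygen O9 and a methine carbon, and that methine carbon carries a methyl group of its own. A methylene carbon joins the methine carbon to C8. C8 bears a methyl group, an amino group and the hydrogen H8. Now the changes, atom by labelled atom. C8-H8 breaks and O9-H8 forms, which puts H8 on the oxygen. C8-C6 forms across the two carbons that lie between them in the chain. C6-O9 drops to a single bond. The drawing is an isomerisation: one neutral molecule on each side, with no atom gained or lost. The product is a cyclobutane, a four-membered carbon ring closed by the new carbon-carbon bond. In it, C6 carries a hydroxyl group, made of O9 and the former H8, beside its methyl group, and C8 carries a methyl group and an amino group and has no hydrogen left. One level throughout, B3LYP-D3(BJ)/def2-SVP, gas phase, geometries and harmonic frequencies included; in this class one molecule passes through the saddle point; each barrier is taken from the minimum at the reactant end of the path. No vibration is ever at rest; what all of them keep at absolute zero is the zero-point energy, and its change enters the barrier. This step's barrier goes from 85.1 kcal/mol in electronic energy to 81.1 kcal/mol with zero-point energy: by -4.0 kcal/mol. Four in five of 96 counted steps of the class show a correction from -4.5 kcal/mol to -2.6 kcal/mol, median -3.5 kcal/mol; this step's correction lies inside that range. With only the electronic barrier of a further step in hand: take off 3.5 kcal/mol, keep 1.0 kcal/mol as margin; at least four of five counted steps lay inside. Checked on this step itself: 81.6 kcal/mol from the rule, 81.1 kcal/mol from the calculation, a distance of 0.5 kcal/mol, inside the margin.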